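The cyanomethyl member: `N#CC[N+:3]([B-:8](F)(F)[CH2:7][CH:9]=[CH2:2])=[CH2:1]>>N#CC[N:3]([B:8](F)F)[CH2:1][CH2:2][CH:9]=[CH2:7]`

The (methoxycarbonyl)methyl member: `COC(=O)C[N+:3]([B-:8](F)(F)[CH2:7][CH:9]=[CH2:2])=[CH2:1]>>COC(=O)C[N:3]([B:8](F)F)[CH2:1][CH2:2][CH:9]=[CH2:7]`

One class holds both reactions shown: taken from left to right as drawn, either one is a transfer of the allyl group from boron to the imine carbon within the adduct of an allylborane with an imine, over a ring of six, giving an aminoborane.

One change separates the two structures: the group on N3 is cyanomethyl in the cyanomethyl member and (methoxycarbonyl)methyl in the (methoxycarbonyl)methyl member. Left-hand side of each: N3 carries a formal plus charge and a double bond to the methylene carbon C1, while B8, bonded to N3, carries a formal minus charge, two fluorines and the allyl group, attached through C7, with C9 double-bonded to the end carbon C2. Right-hand side of each: the formal charges are gone, B8 is bonded to N3 and the two fluorines alone, and a four-carbon chain runs from N3 through C1, C2 and C9 to C7, with its double bond between C9 and C7. New on the right is the C2-C1 bond. Gone is the C7-B8 bond. C9-C7 rises to a double bond. C2-C9 drops to a single bond. N3-C1 drops to a single bond. The varied group stands on N3 on both sides, so it sits on an atom whose bonds change. Its methylene carbon is bonded directly to N3, and the cyano group of the cyanomethyl member or the ester group of the (methoxycarbonyl)methyl member sits on that methylene carbon, at one remove from N3.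

For both members the reaction energy is taken between the reactant and the product, each at its lowest located minimum, right-hand side less left-hand side; reaction energies are ranked with their signs, the more negative being the lower, and not ranked at 1.0 kcal/mol or less apart; structures are not part of the comparison: reactants and products are those optimised at B3LYP-D3(BJ)/def2-SVP for both levels; the reaction energies compared are electronic ones, for the gas phase. The cyanomethyl member's reaction energy at B3LYP/def2-SVP amounts to -27.5 kcal/mol, the (methoxycarbonyl)methyl member's to -26.0 kcal/mol; the cyanomethyl member's reaction energy is the lower of the two, by 1.5 kcal/mol. The reaction energies at B3LYP-D3(BJ)/def2-SVP are -28.2 kcal/mol (the cyanomethyl member) and -26.1 kcal/mol (the (methoxycarbonyl)methyl member), so that the cyanomethyl member lies 2.1 kcal/mol lower. The difference, the (methoxycarbonyl)methyl member's reaction energy less the cyanomethyl member's, is what a formal exchange would cost or give: the (methoxycarbonyl)methyl member's reaction forwards together with the cyanomethyl member's backwards. As the level changes, the cyanomethyl member's reaction energy shifts by -0.7 kcal/mol, the (methoxycarbonyl)methyl member's by -0.1 kcal/mol; the difference reads +1.5 kcal/mol at B3LYP/def2-SVP and +2.1 kcal/mol at B3LYP-D3(BJ)/def2-SVP and so changes by 0.6 kcal/mol. Within the class (182 counted pairs from 134 reactions), 0.6 kcal/mol is the median size of a difference's change, 0.6 kcal/mol that of a reaction energy's shift; in eight pairs out of ten the change is 1.5 kcal/mol or less; a lower member can be named at B3LYP/def2-SVP in 123 pairs: at B3LYP-D3(BJ)/def2-SVP the same member is lower in 85, the other in 3, and the call is too close in 35; this pair is one of the pairs counted for the class. For a pair of the class that was not counted, the difference at B3LYP/def2-SVP serves as the estimate at B3LYP-D3(BJ)/def2-SVP, to within 1.5 kcal/mol eight times out of ten; of the 123 ranked pairs the ranking survives in 85; in this class one reaction energy alone shifts no more than a difference changes: 0.6 kcal/mol against 0.6 kcal/mol in the median; the accuracy of either level is not what these counts test. For this pair the rule is off by 0.6 kcal/mol, a miss within the 1.5 kcal/mol that covers eight pairs in ten; the cyanomethyl member stays the lower member, at B3LYP/def2-SVP and at B3LYP-D3(BJ)/def2-SVP.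

How often such an estimate holds was counted on some computed cases of the class; for further cases it may hold less often.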